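`N#C[C:6]#[N+:2][O-:3].CC(C)/[CH:9]=[CH:7]/[N+](=O)[O-]`

Five atoms make up the ring in which the bonds change: C6, N2 and O3 from one molecule, C7 and C9 from the other. Here is the whole reaction as drawn, with labels on the reacting atoms: `N#C[C:6]#[N+:2][O-:3].CC(C)/[CH:9]=[CH:7]/[N+](=O)[O-]>>CC(C)[C@H:9]1[O:3][N:2]=[C:6](C#N)[C@@H:7]1[N+](=O)[O-]`.

Start with the cyano-bearing molecule, `N#C[C:6]#[N+:2][O-:3]`, an unbranched chain. Reading along it, there is a cyano group on C6, a triple bond from C6 to N2, and O3 on N2. N2 carries a formal plus charge and O3 a formal minus charge. C6 has no hydrogen, and the cyano group is its one substituent.

The other molecule, `CC(C)/[CH:9]=[CH:7]/[N+](=O)[O-]`, has a carbon-carbon double bond between C7 and C9, drawn (E). C7 carries the nitro group, attached through its nitrogen, and one hydrogen. C9 carries the isopropyl group and one hydrogen.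

The two molecules join at both ends of the three-atom stretch C6, N2, O3. C6-C7 forms and O3-C9 forms in the same step, and that closes the ring. C6-N2 drops to a double bond, and C7-C9 drops to a single bond. The link between N2 and O3 is drawn single in both the starting molecule and the product. No atom leaves, so every atom of both molecules ends up in one product.

That product is `CC(C)[C@H:9]1[O:3][N:2]=[C:6](C#N)[C@@H:7]1[N+](=O)[O-]`, with a five-membered ring running O3, N2, C6, C7, C9 and back to O3. The formal charges on N2 and O3 are gone from the drawing, and the nitro group keeps its own. The cyano group stays on C6, outside the ring, on a carbon of the ring's double bond. The nitro group stays on C7, which is now bonded to C6 and C9. The isopropyl group stays on C9, which is now bonded to the ring oxygen O3. C7 and C9 each keep their hydrogen and are drawn as stereocentres.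

A card of this reaction's class is counted over 37 reactions that we have computed ourselves, each with a path that joins its two ends; each is, as drawn, a 1,3-dipolar cycloaddition of a nitrile oxide to an alkene; all of them pair a nitrile oxide with an (E)-1,2-disubstituted alkene, come from parent structures in which the group on the nitrile oxide's carbon and the (E) group on the beta carbon of the nitroalkene are varied, and have 13 to 16 non-hydrogen atoms in all. At ωB97M-V/def2-TZVP//B3LYP-D3(BJ)/def2-SVP in the gas phase, all energies are electronic; a barrier counts from the separated molecules. Eight of ten barriers of the card lie between 8.7 kcal/mol and 14.1 kcal/mol; the median is 11.5 kcal/mol. With each member left out in turn, the median of the others misses its barrier by 1.8 kcal/mol on the mean and comes within two kcal/mol for 65% of them. The card's estimate for this reaction, made without it, comes to 11.5 kcal/mol. The calculation gives a barrier of 14.1 kcal/mol. Against the card's middle eight tenths this barrier lies at the span's upper edge. The estimate came out 2.6 kcal/mol too low, a miss larger than the card's mean error of 1.8 kcal/mol. At the saddle point, for C6-C7 eight of ten of the card's reactions have 2.10 Å to 2.23 Å, the card estimates 2.18 Å, and the calculation gives 2.22 Å; for O3-C9 eight of ten of the card's reactions have 2.22 Å to 2.42 Å, the card estimates 2.31 Å, and the calculation gives 2.31 Å. By how far its bonds have changed, this is an early transition state.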